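What could the forecaster see, and what not? It had the drawn structures, the list of bonds that change, the level of theory and the medium. It had no number from any calculation.

What do the structures show? The reactant is `[H]/N=[C:4](C)\[N:6]=[C:5](\NC)[NH2:9]`. In it the amino nitrogen N9 is bonded to C5, C5 is doubly bonded to N6, and N6 is singly bonded to C4. The products are `CN[C:5]#[N:6]` and `[H]/N=[C:4](/C)[NH2:9]`. Between the two pictures C4-N9 forms, N6-C4 breaks and C5-N9 breaks. In the first product C5 and N6 are drawn with a triple bond. The reacting atoms C4, N6, C5 and N9 make a ring of four atoms at the transition state.

How high did the forecaster think the barrier would be? The forecaster reasoned that moving a nitrogen between two carbons around a ring of four atoms is geometrically awkward and electronically poorly matched, so that the barrier should be high. It reasoned that the lone pair of the methylamino nitrogen on C5 would help to expel N9. The forecaster thought that the imine nitrogen on C4 could likewise give electrons to C4 as N6-C4 lengthens. The methyl group on C4 was expected to matter little. The forecaster argued that these helps should keep the barrier within bounds.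

What did it think of the geometry? Both breaking bonds were expected to be well stretched at the transition state, with C5-N9 expected to be the longer of the two. The forecaster pictured bond breaking and bond making as roughly balanced in the cyclic array, and it reasoned that the transition state would therefore be central.

What does the saddle point look like in the calculation? It shows C4-N9 at 1.66 Å and N6-C4 at 2.06 Å and C5-N9 at 1.56 Å at the transition state. On the two breaking bonds: N6-C4 at the transition state, 2.06 Å, is longer than C5-N9, 1.56 Å.

How far has each bond changed there? A word on definitions comes beforehand: the charges are IAO charges and the bond orders are of Wiberg's kind, in the IAO basis, at B3LYP-D3(BJ)/def2-SVP on the data set's geometries. The calculation gives a bond order of 0.68 for C4-N9 at the transition state, a bond order of 0.33 for N6-C4 and a bond order of 0.76 for C5-N9. The bond between C5 and N6 comes out with a bond order of 2.03 for C5-N6. On the shares of change: C4-N9 has made 60% of its change in bond order, and N6-C4 has made 70% of its change in bond order. For the remaining bond, C5-N9 has made 31% of its change in bond order. At the transition state, C5-N9 is less advanced than N6-C4. At the transition state, C5-N9 is less advanced than C4-N9. Over the three, the three forming and breaking bonds have made 54% of their change in bond order on average at the transition state.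

Where does the charge sit in the ring? The calculation gives C4 with a charge of 0.32 e and N6 with a charge of -0.51 e. Beside them stand C5 with a charge of 0.25 e and N9 with a charge of -0.35 e.

What about the energies? On the convention: what follows is electronic energy at B3LYP-D3/TZVP in the gas phase wherever nothing else is named, with each barrier counted from the reactant as the data set optimised it on its own. Bond orders and charges are ours, at B3LYP-D3(BJ)/def2-SVP on the geometries of the RGD1 data set; the energies are that set's own, at B3LYP-D3/TZVP; the set assigned the saddle point to this reaction with a trained classifier, and it reports no path followed from it at a DFT level. The calculation gives a barrier of 74.9 kcal/mol in electronic energy at B3LYP-D3/TZVP in the gas phase (above the reactant as the data set optimised it on its own). For the two sides it gives an 18.3 kcal/mol reaction energy in electronic energy at B3LYP-D3/TZVP in the gas phase (between the molecules of the two sides, each as the data set optimised it on its own). For the back reaction it gives a 56.6 kcal/mol reverse barrier in electronic energy at B3LYP-D3/TZVP in the gas phase (above the separate products, each as the data set optimised it on its own).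

What became of each item of the forecast? On the barrier: the blind forecast of 48.0 kcal/mol for the barrier in electronic energy at B3LYP-D3/TZVP in the gas phase (above the reactant as the data set optimised it on its own) was 26.9 kcal/mol too low. On N6-C4: the blind forecast of 1.85 Å for N6-C4 at the transition state was 0.21 Å too short. On C5-N9: the forecast of 1.95 Å for C5-N9 was 0.39 Å too long. On the place of the transition state: the blind forecast that the transition state would be central holds: the transition state is central.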